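`C[C:4](C)=[C:6]=O.FC(F)[C:5]#[CH:3]>>C[C:4]1(C)[C:6](=O)[C:5](C(F)F)=[CH:3]1`

`C[C:4](C)=[C:6]=O.C[C:5]#[CH:3]>>C[C:4]1(C)[C:6](=O)[C:5](C)=[CH:3]1`

As drawn, from left to right, either reaction is a [2+2] cycloaddition of a ketene with an alkyne to a cyclobutenone.

The one change between the two structures lies on the alkyne: the difluoromethyl member carries a difluoromethyl group on C5, and the methyl member carries a methyl group on that same atom. The rest of the drawing is common to both reactions. The ketene partner is dimethylketene, in which C4 bears two methyl groups and is doubly bonded to C6, and C6 is doubly bonded to oxygen. The alkyne partner is terminal: a triple bond joins C5 to C3, and C3 carries a hydrogen. In both reactions two bonds form, C4-C3 and C6-C5. No pair of atoms comes apart. C4-C6 drops to a single bond, and the triple bond C5-C3 of the alkyne is a double bond in the product. The varied group stands directly on a reacting atom: C5 is one end of the new bond C6-C5. Each product is a cyclobutenone, whose ring has four carbon atoms. In that ring, the carbonyl carbon C6 is bonded to C5 and to C4, and C4 keeps its two methyl groups.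

Electronic energy and the gas phase hold for every barrier here; a gap is called only where it is larger than 1.0 kcal/mol; no structure is optimised anew for either level: the geometries are those of B3LYP-D3(BJ)/def2-SVP; both members' barriers are counted from the separated molecules.

At B3LYP-D3(BJ)/def2-SVP one finds a barrier of 21.1 kcal/mol for the difluoromethyl member and of 22.9 kcal/mol for the methyl member, a gap of 1.8 kcal/mol with the difluoromethyl member as the lower.

At ωB97M-V/def2-TZVP the barrier is 29.0 kcal/mol for the difluoromethyl member and 29.3 kcal/mol for the methyl member: the two lie 0.3 kcal/mol apart, too close to call.

The difluoromethyl member's barrier moves by +7.9 kcal/mol from B3LYP-D3(BJ)/def2-SVP to ωB97M-V/def2-TZVP, the methyl member's by +6.4 kcal/mol: the gap (the methyl member's barrier less the difluoromethyl member's) goes from +1.8 kcal/mol to +0.3 kcal/mol and so moves by 1.5 kcal/mol.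

For the 60 pairs counted in this class, which 53 reactions make up, a barrier's move has a median size of 6.4 kcal/mol, a gap's move one of 0.9 kcal/mol, and eight of ten gaps move by no more than 1.8 kcal/mol; among the 50 pairs with a called gap at B3LYP-D3(BJ)/def2-SVP the order is the same at ωB97M-V/def2-TZVP for 47, the other way round for none and too close to call for 3; this pair is one of those counted.

As for a further pair of this class, what the gap is at B3LYP-D3(BJ)/def2-SVP serves as the estimate at ωB97M-V/def2-TZVP, and 1.8 kcal/mol is what eight of ten keep within; against a gap's 0.9 kcal/mol, a barrier's own median move is 6.4 kcal/mol: twice as much or more; the 1.8 kcal/mol comes from the spread of the gaps' moves and holds nothing of the error of either level.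

With 1.5 kcal/mol, the move of this pair's gap lies within the 1.8 kcal/mol that eight of ten keep; the difluoromethyl member has the lower barrier at B3LYP-D3(BJ)/def2-SVP; at ωB97M-V/def2-TZVP the two are too close to call.

How often such an estimate holds was counted on some computed cases of the class; for further cases it may hold less often.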